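`[H]/N=C1\[CH-:2][C@@H:1](C#N)[N+:3]1=C`

The bonds to look at are C1-N3 and C1-C2, in this reaction: `[H]/N=C1\[CH-:2][C@@H:1](C#N)[N+:3]1=C>>[H]/N=C(\[CH:2]=[CH:1]\C#N)[N:3]=C`. What changes in this step is this: a carbon-nitrogen bond breaks and a carbon-carbon single bond becomes a double bond; the class of this step holds steps that start from one molecule, taken from a public data set and computed anew, that share one pattern of such changes with it. For the class it counts which bonds change and which of them share an atom, nothing else in the molecule; no member has more than 10 non-hydrogen atoms.

The starting material is a four-membered ring made of C1, C2, N3 and a fourth carbon, and it carries two formal charges: C2 is drawn as a carbanion with one hydrogen, N3 as a positive nitrogen. The fourth carbon stands between C2 and N3 and bears an imine outside the ring, with a hydrogen on its nitrogen. N3 holds a methylene end through a double bond, and C1 is a stereocentre with one hydrogen and the cyano group. The negative carbon C2 is bonded directly to C1, the carbon that holds N3. C1-N3 breaks, which opens the ring, and C1-C2 rises to a double bond. The product is an open chain: C1 and C2 each bear one hydrogen on the new double bond, with the cyano group on C1, and N3 is neutral, with two neighbours, the methylene carbon by its double bond and the former ring carbon by a single bond.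

Both barriers count from the minimum at the reactant end of the path, at B3LYP-D3(BJ)/def2-SVP in the gas phase, with geometries and harmonic frequencies of that level; in this class one molecule passes through the saddle point. A barrier with zero-point energy is the electronic barrier plus the change in the energy that vibrations retain at absolute zero. This step has an electronic barrier of 12.1 kcal/mol; with zero-point energy it stands at 11.1 kcal/mol: a correction of -1.0 kcal/mol. The class is counted over 74 steps: their median correction is -1.1 kcal/mol, and four in five of them fall between -1.4 kcal/mol and -0.7 kcal/mol; the step told here lies inside that range. Taking 1.1 kcal/mol off the electronic barrier of each of these steps gave the one with zero-point energy to within 0.4 kcal/mol in at least four cases in five: the margin to keep. 12.1 kcal/mol less 1.1 kcal/mol leaves 11.0 kcal/mol; computed: 11.1 kcal/mol; the gap, 0.1 kcal/mol, lies inside the margin.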